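Look at the drawing first: `O=[C:7]1[O:6][C@H:1]2[CH:4]=[CH:5][C@:9]1(F)[C:8](c1ccccn1)=[CH:10]2>>O=[C:7]=[O:6].F[c:9]1[cH:5][cH:4][cH:1][cH:10][c:8]1-c1ccccn1`. What sits on the reacting atoms? C9 carries a fluorine and is bonded to C7, the carbonyl carbon of the lactone bridge. C8, right next to C9, carries the pyridine ring and a double bond to C10. C1 carries one hydrogen and the bridge oxygen O6, and it is bonded to C10 on one side and to C4 on the other. C4 and C5 share the second double bond of the carbocycle.

Which bonds must go? C9-C7 and C1-O6 break. C7 and O6 leave as carbon dioxide, and the ring of C1, C4, C5, C9, C8 and C10 ends as a benzene ring with the fluorine and the pyridine ring on neighbouring carbons.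

As drawn, from left to right, this step is a retro-Diels-Alder loss of carbon dioxide from the bicyclic adduct of a 2-pyrone and an alkyne.

How high should the climb be, and how far down should the step go? The forecaster reasoned that a very stable small molecule and a benzene ring would appear together. It judged that the new ring would be felt early along the path. It thought the pyridine ring on C8 would lower the barrier somewhat. The forecaster expected the step to run downhill, driven by the release of carbon dioxide and the gain of the benzene ring.

Now you need numbers. Here are the ground rules: what follows is electronic energy at ωB97M-V/def2-TZVP on geometries from B3LYP-D3(BJ)/def2-SVP in the gas phase wherever nothing else is named, with each barrier counted from the reactant at its lowest located minimum. For this saddle point the calculation gives a 17.1 kcal/mol barrier in electronic energy above the reactant at its lowest located minimum at ωB97M-V/def2-TZVP//B3LYP-D3(BJ)/def2-SVP in the gas phase. On the height of the climb: the blind forecast of 26.0 kcal/mol for the barrier in electronic energy above the reactant at its lowest located minimum at ωB97M-V/def2-TZVP//B3LYP-D3(BJ)/def2-SVP in the gas phase lies 8.9 kcal/mol over the calculated value.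

From where do you count? The path has a reactant end of its own, and the computed count from there is a 17.1 kcal/mol barrier in electronic energy above the minimum at the reactant end of the path at ωB97M-V/def2-TZVP//B3LYP-D3(BJ)/def2-SVP in the gas phase.

What happens if you keep the structures and change the level? On the geometries optimised at B3LYP-D3(BJ)/def2-SVP, the saddle point's and those of the minima on both sides, the barrier in electronic energy above the reactant at its lowest located minimum in the gas phase comes to 12.4 kcal/mol at B3LYP-D3(BJ)/def2-SVP, 11.7 kcal/mol at B3LYP-D3(BJ)/6-31G(d), 18.4 kcal/mol at M06-2X/6-31G(d), 17.6 kcal/mol at ωB97X-D/def2-SVP and 17.1 kcal/mol at ωB97M-V/def2-TZVP.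

What does each switch do to the count? In electronic energy in the gas phase, the change from B3LYP-D3(BJ)/def2-SVP to B3LYP-D3(BJ)/6-31G(d)//B3LYP-D3(BJ)/def2-SVP moves the barrier, counted from the reactant at its lowest located minimum, by 0.7 kcal/mol, which counts as about the same. Next, in electronic energy in the gas phase, the change from B3LYP-D3(BJ)/def2-SVP to M06-2X/6-31G(d)//B3LYP-D3(BJ)/def2-SVP raises the barrier, counted from the reactant at its lowest located minimum, by 6.0 kcal/mol. And in electronic energy in the gas phase, the change from B3LYP-D3(BJ)/def2-SVP to ωB97X-D/def2-SVP//B3LYP-D3(BJ)/def2-SVP raises the barrier, counted from the reactant at its lowest located minimum, by 5.2 kcal/mol.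

Where does the step lead? The path ends with a reaction energy in electronic energy between the minima at the two ends of the path at ωB97M-V/def2-TZVP//B3LYP-D3(BJ)/def2-SVP in the gas phase that comes to -50.7 kcal/mol. Beside it stands a reaction energy in electronic energy between the minima at the two ends of the path at B3LYP-D3(BJ)/def2-SVP in the gas phase that comes to -56.1 kcal/mol. The products give a reaction energy in electronic energy between the separate, relaxed molecules of the two sides at ωB97M-V/def2-TZVP//B3LYP-D3(BJ)/def2-SVP in the gas phase that comes to -47.1 kcal/mol. The blind forecast of -50.0 kcal/mol for the reaction energy in electronic energy between the separate, relaxed molecules of the two sides at ωB97M-V/def2-TZVP//B3LYP-D3(BJ)/def2-SVP in the gas phase lies 2.9 kcal/mol under the calculated value.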